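In the reaction as drawn, `FC(F)[C@@:6]12O[C@@H:9]([CH:7]=[CH:1]1)[C:3](C(F)(F)F)=[C:4]2C(F)(F)F>>FC(F)[c:6]1o[cH:9][c:3](C(F)(F)F)[c:4]1C(F)(F)F.[CH:1]#[CH:7]`, a difluoromethyl group sits on C6 and a hydrogen on C9, the two bridgehead carbons of the reactant, while C3 and C4, each next to one bridgehead, carry one trifluoromethyl group apiece and C7 and C1 one hydrogen each. As drawn, from left to right, this step is a retro-Diels-Alder loss of an alkyne from a 7-oxanorbornadiene to a furan. The reactant `FC(F)[C@:6]12[CH:1]=[CH:7][C@H:9](O1)[C:3](C(F)(F)F)=[C:4]2C(F)(F)F` is one bicyclic molecule in which three bridges join C6 and C9: a single oxygen atom, the double-bonded pair C7 and C1, and the double-bonded pair C3 and C4. The product side holds two molecules. One is the furan `FC(F)[c:6]1o[cH:9][c:3](C(F)(F)F)[c:4]1C(F)(F)F`, a five-membered ring with one oxygen atom. The other is ethyne `[CH:1]#[CH:7]`, built from C1 and C7. Two bonds are gone on the product side, C6-C1 and C9-C7, and each of them joins a bridgehead to the carbon pair of ethyne. No bond between two atoms that were unbonded in the reactant is new on the product side. In the drawing, C6-C4 rises to a double bond, C3-C9 rises to a double bond, C4-C3 drops to a single bond, and C7-C1 rises to a triple bond. Both C6 and C9 are stereocentres in the reactant, and neither is one in the furan. Everything here is at B3LYP-D3(BJ)/def2-SVP in the gas phase, the geometries and harmonic frequencies too; both reaction energies are differences between the separate, relaxed molecules of the two sides, product side less reactant side; throughout this class one molecule becomes two; 298.15 K, every species an ideal gas at 1 atm. The electronic reaction energy of this step, 18.1 kcal/mol, becomes 2.8 kcal/mol in free energy: the correction amounts to -15.3 kcal/mol. The entropy term alone comes to -12.9 kcal/mol: two molecules move and turn freely where one did, and what was vibration is now free motion; beside the entropy term stands -2.4 kcal/mol of zero-point energy and thermal enthalpy. Over 8,144 computed steps of every class in which one molecule becomes two (up to 24 non-hydrogen atoms), -15.1 kcal/mol is the median correction, and from -17.1 kcal/mol to -13.3 kcal/mol lie four in five; without a class to go by, the estimate is the electronic reaction energy less 15.1 kcal/mol, give or take 2.0 kcal/mol. The margin is too narrow for some kinds of splitting, though, which take off about 18 kcal/mol. Narrowed to this class (242 counted steps) the median correction is -15.6 kcal/mol and four in five fall between -17.3 kcal/mol and -14.8 kcal/mol; the step told here stands inside that range. To estimate the reaction energy in free energy of a further step of this class, take 15.6 kcal/mol off its electronic reaction energy and allow 1.7 kcal/mol (how far that range reaches from its median); neither margin says how accurate a reaction energy is at this level: each measures the spread of the correction. Here the rule by the count of molecules yields 3.0 kcal/mol and the calculation 2.8 kcal/mol: a gap of 0.2 kcal/mol, inside that rule's margin of 2.0 kcal/mol. Worked with the class's median, 18.1 kcal/mol less 15.6 kcal/mol comes to 2.5 kcal/mol, 0.3 kcal/mol from the computed 2.8 kcal/mol, inside the class's margin of 1.7 kcal/mol; here the coarser rule comes nearer.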